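`O=[C:2]=[C:1](F)F.C[Si](C)(C)[C:4]#[C:3]S(C)(=O)=O`

The bonds to make are C1-C4 and C2-C3, and the bonds to cut back are C1-C2 and C3-C4, all labelled in the reaction as drawn: `O=[C:2]=[C:1](F)F.C[Si](C)(C)[C:4]#[C:3]S(C)(=O)=O>>C[Si](C)(C)[C:4]1=[C:3](S(C)(=O)=O)[C:2](=O)[C:1]1(F)F`. The step drawn here, read from left to right, is a [2+2] cycloaddition of a ketene with an alkyne to a cyclobutenone. A second start with the sulfonyl group turned by a quarter turn about its bond to the alkyne carbon led to another saddle point, higher in electronic energy (b3lyp-d3bj with def2-svp), so the saddle point given here is the lower of the two found, and its barrier is not shown to be the lowest. On the left stand two separate molecules. One is difluoroketene, with its two fluorines on C1 and its oxygen on C2. The other is an alkyne with a different group at each end: a trimethylsilyl group on C4 and a methylsulfonyl group on C3. On the right stands one molecule, and its ring has four carbon atoms. No atom leaves either molecule, and no bond is drawn as lost outright. C1-C4 is a new single bond, joining the fluorine-bearing carbon of the ketene to the silicon-bearing carbon of the alkyne. C2-C3 is the other new single bond, joining the ketene's carbonyl carbon to the sulfur-bearing carbon of the alkyne. The opposite pairing of the ends gives a different product, which is no part of this step. C1-C2, a double bond on the left, drops to a single bond, and C1 now has four single bonds, two of them to fluorine. C3-C4, a triple bond on the left, is a double bond on the right, and it is the one carbon-carbon double bond in the ring. The class is one in which two molecules become one; both reaction energies are taken between the separate, relaxed molecules of the two sides, the reactant side's energy being taken off the product side's; everything here is at B3LYP-D3(BJ)/def2-SVP in the gas phase, the geometries and harmonic frequencies too; free energies are for ideal gases at 298.15 K, each species at 1 atm; the entropy term of a correction is minus that temperature times the change of entropy, so a loss of entropy gives it a plus sign. This step has an electronic reaction energy of -77.0 kcal/mol; in free energy it stands at -58.9 kcal/mol: a correction of +18.1 kcal/mol. The entropy term alone comes to +15.6 kcal/mol: the product is one molecule where two moved and turned freely, and that motion is now vibration; zero-point energy and thermal enthalpy make up the other +2.5 kcal/mol of the correction. Class aside, over 30,148 computed steps in which two molecules become one, none larger than 28 non-hydrogen atoms, the corrections have +18.1 kcal/mol as their median, and four in five of them lie from +16.0 kcal/mol to +19.8 kcal/mol; where no class is known, the rule by the count of molecules serves: add 18.1 kcal/mol to the electronic reaction energy and keep a margin of 2.1 kcal/mol. The margin is too narrow for some kinds of joining, though, whose correction is only about 15 kcal/mol. In this class by itself 108 steps are counted: a median correction of +16.4 kcal/mol, with four in five from +15.1 kcal/mol to +18.1 kcal/mol; this step's own correction lies at the upper end of that range. With the class known, add 16.4 kcal/mol to a further step's electronic reaction energy to get the one in free energy, with a margin of 1.7 kcal/mol, that range's farthest reach from its median, which covers at least four in five of the counted steps; neither margin says how accurate a reaction energy is at this level: each measures the spread of the correction. On this step the rule by the count of molecules gives -58.9 kcal/mol, which is the computed value to the tenth. The class's rule on this step: -77.0 kcal/mol plus 16.4 kcal/mol gives -60.6 kcal/mol, which lies 1.7 kcal/mol from the computed -58.9 kcal/mol, inside the class's margin of 1.7 kcal/mol; on this step the rule by the count of molecules is the closer of the two.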